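I begin at the metal, with the groups next to it. `[Ni:6]([CH2:1][CH2:4]c1c(cccc1)NN1C(C[C@H](C1=O)C1CCCCC1)=O)(<-[P:3](C(C)(C)C)(c1ccccc1-c1ccccc1)C(C)(C)C)[Cl:5]>>[NiH:6]<-1(<-[P:3](c2c(cccc2)-c2ccccc2)(C(C)(C)C)C(C)(C)C)(<-[CH2:1]=[CH:4]1c1ccccc1NN1C([C@H](C2CCCCC2)CC1=O)=O)[Cl:5]`. In the starting complex Ni6 bears a biphenylyl di-tert-butylphosphine and chloride. The alkyl arm joins Ni6 at C1, and C1 is bonded to C4. C4 holds an aryl ring. That ring bears a hydrazine link to an imide ring with a cyclohexyl group. Though it is not drawn, at the start H4 and C4 are already held by Ni6, an agostic contact. The neural network potential OrbMol v2 gave the energies and coordinates. Arrows in the drawing mark atoms through which ligands lend electrons to the metal, and neighbouring carbons with arrows are held side-on as one unit. Now I ask what moves. What happens here is the loss of a beta hydrogen from a nickel alkyl to the metal. In the drawing Ni6-H4 forms, and C4-H4 breaks; C4 joins Ni6 as part of the bound alkene. I keep those atoms in view.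

The forecaster was given the drawing, the kind of step, the method and a note on the starting form, and no number. The forecaster read the start as a tightly held complex, with the C4-H4 bond already stretched and the vacant site in place, so little reorganisation remained beyond sliding H4 onto Ni6 while C1 and C4 turned into a side-on alkene. The forecaster judged that the benzylic C4-H4 bond and the aryl ring ready to conjugate with the new alkene argued for an easy step, and that the chloride, a weak director, left the incoming hydride comfortable. Against that, nickel-hydride bonds were judged not especially strong, and the neutral chloride-bearing metal only moderately electrophilic. The forecaster reasoned that relief for the alkyl, destabilised by the phosphine, helped, yet that the stabilised agostic minimum was itself the reference point. The tert-butyl groups and the biaryl arm were taken to affect the saddle point only slightly, and the remote substituent to add at most a small conformational penalty. The forecaster settled on a low barrier and a fairly late saddle point, with the metal-hydrogen contact only slightly beyond that of a finished nickel hydride.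

Now the calculation. I take the migrating hydrogen first. In the reactant form C4-H4 stands at 1.22 Å, and in the reactant form Ni6-C4 reads 2.13 Å. Ni6-H4 is 1.61 Å in the reactant form, 1.44 Å in the transition state and 1.43 Å in the product form. For Ni6-H4 in the transition structure the guess was 1.46 Å, 0.02 Å too long. The saddle-point length of C4-H4 is left out, as the method fixes it less well. Then the frame around it. On Ni6, C1 lies opposite P3 at the start and the former H4 opposite Cl5 at the end, and no rearranged form was computed. Ni6-C1 runs from 1.88 Å in the reactant form to 2.02 Å at the saddle point. Ni6-P3 passes from 2.32 Å through 2.23 Å at the saddle to 2.17 Å. In the reactant form Ni6-Cl5 is 2.17 Å, at the saddle point 2.22 Å, in the product form 2.25 Å. C1-C4 runs from 1.47 Å through 1.39 Å in the transition state to 1.36 Å. Now the energies. OrbMol v2 approximates ωB97M-V/def2-TZVPD, and a small network taught at that level on like steps corrected its electronic energies. The complex was taken as a singlet throughout. Values are gas-phase electronic energy, measured from the starting form, unless said otherwise. I land on a saddle point 2.9 kcal/mol above the start in electronic energy. The path began from a single initial conformer. For the barrier in electronic energy the forecast stood at 6.0 kcal/mol, 3.1 kcal/mol too high. End minus start comes to 0.1 kcal/mol in electronic energy, and the two count as level. In one direction, forward or back, the barrier is near the method's error. I also note 2.8 kcal/mol as the free energy of activation at 298 K and one atmosphere (Grimme's treatment of low modes). The correction enters the electronic energy only, and the thermal terms are the potential's own. In free energy at 298 K, end minus start is 0.1 kcal/mol. Zero-point energy is not part of the electronic energies, while a hydrogen moves in this step.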